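In `C[C:8](C)([N:4]=[CH2:2])[NH2:9]>>C[C:8](C)=[N:4][CH2:2][NH2:9]`, the bond to be made is N9-C2 and the bond to be broken is C8-N9. Sorted by what happens to the bonds, this step stands with steps that start from one molecule, from a public data set, recomputed alike, in which likewise a carbon-nitrogen bond forms, a carbon-nitrogen bond breaks, a carbon-nitrogen single bond becomes a double bond and a carbon-nitrogen double bond becomes a single bond. Membership goes by the changing bonds and by which of them share an atom, not by what else the molecule bears; the largest member has 10 non-hydrogen atoms.

What is the reactant? It is one open-chain molecule built round C8, a carbon with four non-hydrogen neighbours: two methyl groups, the amino nitrogen N9 and the nitrogen N4. N9 carries two hydrogens. N4 carries none, and a double bond joins it to C2, a methylene end with two hydrogens. N4 has two neighbours, C8 and C2, and stands between them.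

Which atoms take part? The amino group leaves C8 and arrives at C2, with N4 as the link between these two carbons. Four atoms carry the change: C8, N4, C2 and N9. At the saddle point they form a ring of four atoms.

What is new in the product? C8-N4 rises to a double bond, and C8 now bears the two methyl groups and N4. C2-N4 drops to a single bond, and C2 now bears two hydrogens, N4 and the amino group N9.

The geometries come from B3LYP-D3(BJ)/def2-SVP; the barriers, electronic energies in the gas phase, count from the minimum at the reactant end of the path. This step's barrier is 60.7 kcal/mol at B3LYP-D3(BJ)/def2-SVP and 59.0 kcal/mol at ωB97M-V/def2-TZVP: it moves by -1.7 kcal/mol. Among the 116 steps of its class computed alike the median move is -1.3 kcal/mol; between -3.4 kcal/mol and +0.4 kcal/mol lie eight of ten: this step lies inside that span. The class moves by -1.3 kcal/mol in the median, by less than its allowance; on a single step the median may help or not; the barrier at ωB97M-V/def2-TZVP of a next step computed alike is estimated by its barrier at B3LYP-D3(BJ)/def2-SVP with the class's median added, give or take 2.1 kcal/mol: of the steps counted, eight of ten or more bear that out. Taken as it is, this step's barrier at B3LYP-D3(BJ)/def2-SVP misses the one at ωB97M-V/def2-TZVP by 1.7 kcal/mol; with the median added it reads 59.4 kcal/mol and misses by 0.4 kcal/mol: within the allowance. This step is itself among the 116 steps counted.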